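Note to self, on what "the barrier" means for one saddle point. Start with the partners as drawn. In `c1csc([C:9]#[N+:2][O-:1])c1` a thiophene ring sits on C9, C9 is triply bonded to N2, and N2 carries O1, which bears the negative formal charge. In `C[C:8]#[C:5]C=O` a methyl group sits on C8 and a formyl group sits on C5, with C8 and C5 joined by the triple bond. The drawn product is `C[c:8]1[o:1][n:2][c:9](-c2cccs2)[c:5]1C=O`: a new ring runs through O1, N2, C9, C5 and C8, with the methyl group still on C8, the formyl group still on C5 and the thiophene ring still on C9.

The step drawn here, read from left to right, is a 1,3-dipolar cycloaddition of a nitrile oxide to an alkyne.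

Two bonds form, C9-C5 and O1-C8, and the reacting atoms make a ring of five atoms at the transition state. So there is one saddle point to think about, and the open questions are about how to quote it. How high does it stand above its starting point? How far does that figure move from one level of theory to the next? And where does the step end up?

For the numbers, what follows is electronic energy at ωB97M-V/def2-TZVP on geometries from B3LYP-D3(BJ)/def2-SVP in the gas phase, with each barrier counted from the complex of the two partners, wherever nothing else is named. The computed saddle point has a barrier of 17.2 kcal/mol above the complex of the two partners, in electronic energy at ωB97M-V/def2-TZVP//B3LYP-D3(BJ)/def2-SVP in the gas phase.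

Now keep the geometries and change the level of theory. Level after level on the same structures (the saddle point and the minima on both sides, from B3LYP-D3(BJ)/def2-SVP), the barrier in electronic energy above the complex of the two partners in the gas phase reads 16.6 kcal/mol at B3LYP-D3(BJ)/def2-SVP, 17.9 kcal/mol at B3LYP/6-31G(d), 18.7 kcal/mol at M06-2X/6-311+G(d,p), 19.9 kcal/mol at M06-2X/def2-TZVP and 17.2 kcal/mol at ωB97M-V/def2-TZVP.

Each of these can also be read against the level that produced the geometries. Taking the smallest basis in the set as the first comparison, going from B3LYP-D3(BJ)/def2-SVP to B3LYP/6-31G(d)//B3LYP-D3(BJ)/def2-SVP, in electronic energy in the gas phase, raises the barrier, counted from the complex of the two partners, by 1.3 kcal/mol (this shift includes the effect of dropping the dispersion correction). Next, going from B3LYP-D3(BJ)/def2-SVP to M06-2X/6-311+G(d,p)//B3LYP-D3(BJ)/def2-SVP, in electronic energy in the gas phase, raises the barrier, counted from the complex of the two partners, by 2.1 kcal/mol. Third, going from B3LYP-D3(BJ)/def2-SVP to M06-2X/def2-TZVP//B3LYP-D3(BJ)/def2-SVP, in electronic energy in the gas phase, raises the barrier, counted from the complex of the two partners, by 3.3 kcal/mol.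

That leaves the other end of the path, with the new ring closed and the thiophene ring and the formyl group in place on it.

The step has a reaction energy of -75.2 kcal/mol between the minima at the two ends of the path, in electronic energy at B3LYP-D3(BJ)/def2-SVP in the gas phase.

The calculation gives a reaction energy of -81.6 kcal/mol between the minima at the two ends of the path, in electronic energy at ωB97M-V/def2-TZVP//B3LYP-D3(BJ)/def2-SVP in the gas phase.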